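`CC(C)(C)[c:6]1[n:3][s:8][c:5](=O)[o:7]1>>CC(C)(C)[C:6]#[N+:3][S-:8].O=[C:5]=[O:7]`

`O=[c:5]1[o:7][c:6](-c2ccc(Cl)cc2)[n:3][s:8]1>>O=[C:5]=[O:7].Clc1ccc([C:6]#[N+:3][S-:8])cc1`

As drawn, from left to right, either reaction is a loss of carbon dioxide from a 1,3,4-oxathiazol-2-one to a nitrile sulfide.

The single change between the two structures is the group on C6: a tert-butyl group in the tert-butyl member, a 4-chlorophenyl group in the 4-chlorophenyl member. Everything else in the two starting molecules is drawn alike. Each is a five-membered ring holding one sulfur, one nitrogen, one ring oxygen and two carbons, with an oxygen outside the ring double-bonded to one of those carbons. Going round the ring, C5 carries that carbonyl oxygen and is bonded to S8 and O7; O7 is bonded to C6, C6 to N3, and N3 to S8. In both members the same bonds break: C6-O7 and S8-C5. No bond forms between atoms that were apart. C5-O7 rises to a double bond, and C6-N3 rises to a triple bond. The changed group sits directly on C6, an atom that loses a bond, and its own link to C6 stays intact. In the 4-chlorophenyl member the chlorine stands on the benzene ring, para to the carbon bonded to C6. The products are carbon dioxide, built from C5, O7 and the carbonyl oxygen, and a nitrile sulfide, a chain of C6, N3 and S8 with a positive charge on N3 and a negative one on S8, the group still on C6.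

Two barriers that lie 1.0 kcal/mol or less apart count as too close to call; the numbers compared are electronic energies at B3LYP-D3(BJ)/def2-SVP; either member's barrier starts from the reactant at its lowest located minimum; one set of geometries, from the gas phase, serves both media.

For the tert-butyl member the barrier in the gas phase is 32.1 kcal/mol, for the 4-chlorophenyl member it is 34.2 kcal/mol, a gap of 2.1 kcal/mol with the tert-butyl member as the lower.

In a conductor-like polarizable continuum model of acetonitrile, the tert-butyl member has a barrier of 29.9 kcal/mol and the 4-chlorophenyl member one of 33.1 kcal/mol; the gap is 3.2 kcal/mol, and the lower barrier is the tert-butyl member's.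

With the change of medium the tert-butyl member's barrier moves by -2.2 kcal/mol and the 4-chlorophenyl member's by -1.1 kcal/mol; the gap between the two, counted as the 4-chlorophenyl member's barrier less the tert-butyl member's, changes from +2.1 kcal/mol to +3.2 kcal/mol, by 1.1 kcal/mol.

Across 189 counted pairs of 157 reactions in this class, a gap moves by 0.5 kcal/mol in the median where a barrier moves by 1.1 kcal/mol (sizes alone), and by 1.3 kcal/mol or less in eight pairs of ten; counted over the 73 pairs whose gap is called in the gas phase: the same order in the conductor-like model of acetonitrile in 51, the other order in none, too close to call in 22; this pair is among those counted.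

Should a further pair of this class come up, what the gap is in the gas phase serves as the estimate in the conductor-like model of acetonitrile, and eight of ten stay within 1.3 kcal/mol of that; a single barrier is another matter: its median move, 1.1 kcal/mol, is at least twice the gap's, 0.5 kcal/mol; the 1.3 kcal/mol comes from the spread of the gaps' moves and says nothing of the error of the continuum model.

For this pair the gap's move is 1.1 kcal/mol: within the 1.3 kcal/mol that covers eight cases of ten; the tert-butyl member has the lower barrier in the gas phase and in the conductor-like model of acetonitrile alike: the order holds.

How often such an estimate holds was counted on some computed cases of the class; for further cases it may hold less often.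

On the same geometries the more reliable ωB97M-V/def2-TZVP gives gas-phase barriers of 38.3 kcal/mol for the tert-butyl member and 42.0 kcal/mol for the 4-chlorophenyl member.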